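`[H]/N=C(N)/[C:9](=[N:4]/[H])[CH:6](N)[OH:2]`

Start with the bonds that have to be made and broken, C6-N4, C9-O2, C6-O2 and C9-N4, and read them off this step: `[H]/N=C(N)/[C:9](=[N:4]/[H])[CH:6](N)[OH:2]>>[H]/N=C(\N)[C:9]1([OH:2])[NH:4][CH:6]1N`. In this step a carbon-nitrogen bond forms, a carbon-oxygen bond forms, a carbon-oxygen bond breaks and a carbon-nitrogen double bond becomes a single bond; the steps of its class, steps that start from one molecule, taken from a public data set and computed anew, all share this pattern of bonds between the same elements. The class takes in which changing bonds share an atom and leaves out all else in a structure; in size the members go up to 9 non-hydrogen atoms. What are you looking at on the left? You have an open chain of three carbons with C9 in the middle. C9 carries a double bond to N4, and N4 bears one hydrogen. On one side, C9 is joined to an end carbon that bears an imino group and an amino group. On the other side it is joined to C6, which bears a hydrogen, an amino group and the hydroxyl oxygen O2. Where does that oxygen go? C6-O2 breaks and C9-O2 forms, which hands O2 and its hydrogen from C6 to the neighbouring carbon C9. And the nitrogen? C6-N4 forms, and C9-N4 drops to a single bond. At the saddle point the reacting atoms form a ring of four atoms. The product has a new three-membered ring of C6, C9 and N4, in which C9 now bears the hydroxyl oxygen O2, C6 bears its amino group and hydrogen, and N4 bears its hydrogen. Geometries from B3LYP-D3(BJ)/def2-SVP; on them electronic energies in the gas phase, barriers from the minimum at the reactant end of the path. This step's barrier reads 50.2 kcal/mol at B3LYP-D3(BJ)/def2-SVP and 51.7 kcal/mol at ωB97M-V/def2-TZVP, a move by +1.5 kcal/mol. Eight of ten of the 74 steps of its class computed alike show a move between -3.3 kcal/mol and +3.1 kcal/mol, with a median of +0.9 kcal/mol: this step lies inside that span. The class's median move, +0.9 kcal/mol, is smaller than the allowance, so it is the allowance that counts; for a next step computed alike expect the barrier at ωB97M-V/def2-TZVP within 4.2 kcal/mol of its barrier at B3LYP-D3(BJ)/def2-SVP plus the class's median: the sum lay that near in eight of ten or more of the steps counted. With nothing added this step's barriers at B3LYP-D3(BJ)/def2-SVP and at ωB97M-V/def2-TZVP lie 1.5 kcal/mol apart; the class's median added gives a sum of 51.1 kcal/mol, 0.6 kcal/mol away: within the allowance. This step is itself among the 74 steps counted.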